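The bonds first: `[Rh+2:3]<-1<-2<-3<-4(<-[n:2]5c(ccc(c5)C#N)-c5[cH:1]cc(cc5C)Oc5c6c(ccn5)occ6)([O:5]C(C)=[O:6])<-[c]5(C)[c]1(C)[c]2(C)[c]3(C)[c-]54C>>[Rh+2:3]<-1<-2<-3<-45(<-[c]6([c-]4([c]1(C)[c]3(C)[c]62C)C)C)(<-[O:5]=C([OH:6])C)<-[n:2]1cc(C#N)ccc1-c1c(C)cc(Oc2c3c(ccn2)occ3)c[c:1]51` As drawn, Rh3-C1 and H1-O6 form, and C1-H1 breaks. The step is a metalation of an aromatic carbon by rhodium, with the proton passed to a bound carboxylate. Arrows mark ligand atoms that lend electrons to the metal, and neighbouring carbons with arrows are held side-on as one unit. The neural network potential OrbMol v2 produced both energies and geometries. The ligands of Rh3 at the start include pentamethylcyclopentadienyl and acetate. N2 of the pyridine also sits on Rh3, and O5 carries the acetate, leaving O6 free. At the start C1 is within reach of Rh3, a contact that is not drawn. The complex carries one positive charge in all, with no counterion. The new bond from C1 to Rh3 closes a ring through N2 and the biaryl link, and the pyridine carries a cyano group, while the ring holding C1 carries a methyl and an aryl ether oxygen.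

The forecaster worked from the structures, the kind of step and a remark on the starting form, with no number in hand. It read the metal as a crowded, electron-poor cation, saw O6 as the internal base, and took the contact at C1 as a pre-organised arene or agostic hold, with the cost of bringing the ring in already paid. The barrier, it reasoned, covered only the proton shift through a cyclic arrangement and had to be modest. It judged that the cyano group kept the metal electrophilic without strengthening the metal-aryl bond, gave the aryl oxygen only a mild role, and worried more about the methyl beside the biaryl link, which resisted the near-planar metallacycle and added strain late on. For the product, it weighed the strong rhodium-aryl bond against the lost carboxylate-metal attraction and settled on roughly thermoneutral, perhaps slightly downhill. It pictured a saddle point late for metal-carbon bonding, with the bond from Rh3 to C1 almost formed, the bond from C1 to H1 substantially stretched, and the hydrogen shared between C1 and O6.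

Now the calculation, starting at the metal. Rh3-C1 stands at 2.22 Å at the top of the barrier, against 2.62 Å in the starting form and 2.03 Å in the final form. The forecast of 2.19 Å for Rh3-C1 at the saddle lay 0.03 Å too short. C1-H1 runs from 1.09 Å in the starting form to 1.35 Å at the top of the barrier. The guess for C1-H1 at the transition state, 1.33 Å, was 0.02 Å too short. H1-O6 is 1.31 Å at the top of the barrier and 0.98 Å in the final form. The angle C1-H1-O6 is 164° at the top of the barrier. In the starting form Rh3-N2 is 2.11 Å, at the top of the barrier 2.09 Å, in the final form 2.08 Å. In the starting form Rh3-O5 is 2.05 Å, at the top of the barrier 2.10 Å, in the final form 2.17 Å. The angle N2-Rh3-C1 goes from 76° at the top of the barrier to 78° in the final form.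

Energies next. OrbMol v2 imitates ωB97M-V/def2-TZVPD; a small network trained at that level on like steps corrected the electronic energies. Zero-point energy is left out of the electronic energies, and a hydrogen moves in this step. Gas-phase electronic energy is meant, measured from the starting minimum. The step takes a climb of 8.3 kcal/mol to the saddle point. The barrier belongs to one initial conformer. The barrier counts from the form with one free carboxylate arm, not from the chelate. The forecast of 10.0 kcal/mol for the barrier ended up 1.7 kcal/mol too high. The second minimum sits 5.8 kcal/mol below the first. For the end minus the start the forecast came to -1.0 kcal/mol, 4.8 kcal/mol too high.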